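Right, eyes on the board, please. Read the groups off the drawing with me. Your first partner is `C[C:9]#[N+:7][CH2-:1]`. Its three reacting atoms stand in a row: C1, N7, C9. C1 is a methylene end with a formal negative charge, N7 holds a formal positive charge, and a triple bond joins N7 to C9. C9 carries a methyl group. Your second partner is `C[C:5](C=O)=[CH2:4]`. It has a double bond between C4 and C5. C4 is a methylene end with two hydrogens. C5 is the substituted end: it carries a methyl group and an aldehyde group.

The right-hand side of the arrow is `C[C:9]1=[N:7][CH2:1][C@@:5](C)(C=O)[CH2:4]1`. Two bonds form: C9-C4 and C1-C5. C4-C5 drops to a single bond. The drawn product has a five-membered ring, and the formal charges are gone. C5 ends up with four carbon neighbours: C1, C4, the methyl carbon and the aldehyde carbon. The aldehyde group stays as it is, on C5. C9 keeps its methyl group and is double-bonded to N7, while C1 sits between N7 and C5 as a methylene group in the ring.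

The step drawn here, read from left to right, is a 1,3-dipolar cycloaddition of a nitrile ylide to an alkene.

Time for numbers from the calculation. Here the level is B3LYP-D3(BJ)/def2-SVP in the gas phase, energies are told in electronic energy and a barrier is measured from the complex of the two partners, save where something else is named. The bond orders are of Wiberg's kind, in the IAO basis and the charges are IAO charges.

Put your finger on the pairs C9 and C4, and C1 and C5. At 25% of the stretch of the path in which the bonds change, the electronic energy at B3LYP-D3(BJ)/def2-SVP in the gas phase is 2.7 kcal/mol above the complex of the two partners, with C9-C4 at 2.41 Å (bond order 0.21), C1-C5 at 2.80 Å (0.10).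

Where does the transition state lie? The transition state lies at 29% of the stretch of the path in which the bonds change. And how far have the two forming bonds come there? The two forming bonds have made 17% of their change in bond order at the transition state, on average: by that measure (under 40% early, over 60% late) it is early; where it lies on the way, in per cent of the stretch, is another measure. Its shape is s-trans: the carbonyl group on C5 has its oxygen on the side of its bond to C5 away from the double bond C4-C5.

How high is the barrier? The calculation gives a barrier that comes to 2.7 kcal/mol in electronic energy above the complex of the two partners at B3LYP-D3(BJ)/def2-SVP in the gas phase. Beside it stands a barrier that comes to 4.9 kcal/mol in electronic energy above the complex of the two partners at ωB97M-V/def2-TZVP//B3LYP-D3(BJ)/def2-SVP in the gas phase.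

Along the path the bonds change in one stage.

What do you see at C9-C4 and C1-C5 towards the close of the stretch? At 99% of the stretch of the path in which the bonds change, the electronic energy at B3LYP-D3(BJ)/def2-SVP in the gas phase is 52.3 kcal/mol below the complex of the two partners, with C9-C4 at 1.55 Å (bond order 0.98), C1-C5 at 1.75 Å (0.84). At 99% of that stretch the path is not yet at its end: the energy there lies 9.6 kcal/mol above the minimum at the product end of the path. The step has a reaction energy of -61.9 kcal/mol in electronic energy between the minima at the two ends of the path at B3LYP-D3(BJ)/def2-SVP in the gas phase. For steps of this kind the more reliable ωB97M-V/def2-TZVP puts the reaction energy about 8 kcal/mol lower than B3LYP-D3(BJ)/def2-SVP does, which would make it about -70 kcal/mol for this step.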